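Start with the groups, as drawn in `CC(C)(C)/[C:2](=[CH:8]/[CH-:3][N+:4](C)=[CH2:5])[CH3:10]>>CC(C)(C)[C:2](/[CH:8]=[CH:3]\[N:4](C)[CH3:5])=[CH2:10]`: a tert-butyl group sits on C2, next to the methyl carbon C10, and a methyl group sits on N4, next to the methylene carbon C5.

The step drawn here, read from left to right, is a [1,6] shift of hydrogen from a methyl group, cis to the dipole on the far carbon of the vinyl group, to the methylene end of a vinyl azomethine ylide, giving an N-methyl-1-aminodiene.

In the reactant, N4 bears a formal positive charge and is double-bonded to C5, C3 bears a formal negative charge, C2 is double-bonded to C8, and H10 is one of the three hydrogens on C10. The C5-H10 bond forms and the C10-H10 bond breaks. C10-C2 rises to a double bond, C8-C3 rises to a double bond, C2-C8 drops to a single bond, and N4-C5 drops to a single bond. The product carries no formal charges: N4 now bears two methyl groups, one of them C5, and C10 is a methylene end on C2. As drawn, C2 and N4 stand cis across C8-C3.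

Both barriers start from the reactant at its lowest located minimum; B3LYP-D3(BJ)/def2-SVP, gas phase, is the level of geometries, harmonic frequencies and energies alike; in this class one molecule passes through the saddle point. Zero-point energy is what a molecule's vibrations keep at absolute zero; a barrier takes in its change from starting point to saddle point. A barrier of 3.8 kcal/mol with zero-point energy stands beside this step's electronic barrier of 5.6 kcal/mol: the correction is -1.8 kcal/mol. Counted over 127 of the class's steps, the correction has a median of -1.6 kcal/mol; the middle four fifths reach from -2.1 kcal/mol to -1.2 kcal/mol; the step told here lies inside that range. The class's lesson for a further step: electronic barrier less 1.6 kcal/mol for the barrier with zero-point energy; a margin of 0.5 kcal/mol covered at least four in five counted steps. Checked on this step itself: 4.0 kcal/mol from the rule, 3.8 kcal/mol from the calculation, a distance of 0.2 kcal/mol, inside the margin.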